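Drawn as `N1[C@@](c2ccc(cc2)F)(c2c[c:6]c(OC[CH:9]=[CH2:2])cc2)C(NC1=O)=O>>C1([C@](c2ccc(F)cc2)(c2c[c:6]3c(OC[CH:9][CH2:2]3)cc2)NC(N1)=O)=O`, the step has its radical centre at C6, a ring carbon of an aryl group. The ring carbon next to C6 bears an ether oxygen, and that oxygen carries the allyl group: a methylene, then C9, then the terminal methylene carbon C2. C9 and C2 share the double bond. The other neighbour of C6 is a ring carbon bearing hydrogen, and the ring position para to the oxygen holds the quaternary stereocentre of the dione ring, which also bears a fluorophenyl group. Read left to right, the step is a six-membered ring closure by an aryl radical onto an allyl group. One bond forms, C2-C6, and C2-C9 becomes single; in the product the unpaired electron is drawn on C9.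

Two questions arise from these drawings. How close do C2 and C6 come at the saddle point, and how long is C2-C9 there? The computed transition state has C2-C6 of length 2.32 Å in the transition structure alongside a C2-C9 distance of 1.35 Å in the transition structure. The optimised structures on either side give a C2-C9 distance of 1.32 Å at the start of the path and a C2-C9 distance of 1.48 Å at the path's end. The new bond there shows a C2-C6 distance of 1.51 Å at the path's product end.

The energy of the step comes next. OrbMol v2 (a neural network potential) supplied both geometries and energies. For these energies, barriers count from the reactant-side minimum, as gas-phase electronic energy. How high does the barrier lie? The computation yields a 6.0 kcal/mol barrier. Where does the step finish? Its balance is a reaction energy of -39.0 kcal/mol, from the first minimum to the last. One initial conformer stands behind the barrier. The potential imitates ωB97M-V in def2-TZVPD.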